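State how high the barrier is for the step `C/[CH:2]=[C:6](\C)N.[H]/[N:4]=[CH:3]\N>>C[C@H:2]1[C@@H:3](N)[NH:4][C@:6]1(C)N` and describe what its transition state looks like.

The forecaster reasoned that two double bonds would close onto one another in one elementary step to give a four-membered ring. Now the structures as drawn: partner A is `C/[CH:2]=[C:6](\C)N`, which bears C2 and C6, and partner B is `[H]/[N:4]=[CH:3]\N`, which bears C3 and N4. In partner A, C2 carries a methyl group and one hydrogen, and C6 carries a methyl group and an amino group. In partner B, C3 carries one hydrogen and an amino group, and N4 carries one hydrogen. C2-C3 and C6-N4 form in the same step, C6-C2 drops to a single bond, and C3-N4 drops to a single bond. The product is a ring of four atoms, in the order C2, C3, N4 and C6.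

The forecaster reasoned that the amino group on C6 would push electron density onto C2. It expected C2 to be the nucleophilic end and C6 to carry the developing positive charge. The forecaster argued that C3 would be the electrophilic site of partner B and that N4 would take up negative charge. It expected C2 to attack C3 and C6-N4 to close later. The forecaster pictured one concerted passage with C2-C3 advanced and C6-N4 clearly lagging, so that C6-N4 should be the longer of the two at the saddle point.

For the height of the barrier the forecaster looked at what the closure would cost. It judged a four-centre closure of two pi systems electronically unfavourable unless the polarisation was extreme. It reasoned that the amino group on C3 would damp the electrophilicity of that carbon. It expected partner A to have to twist out of conjugation on the way up. The forecaster concluded that the barrier would be set by these costs. It reasoned that the saddle point would stand central on the path since C2-C3 would be largely formed while C6-N4 would have barely begun.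

How long are the two forming bonds at the saddle point? The optimised structure has C2-C3 at 2.00 Å at the transition state. The forecast of 2.05 Å for C2-C3 came out 0.05 Å too long, which counts as a hit. For the other new bond the calculation finds C6-N4 at 2.18 Å. The forecast of 2.45 Å for C6-N4 came out 0.27 Å too long. In the finished ring the path ends with C2-C3 at 1.57 Å at the product end of the path and C6-N4 at 1.49 Å.

What motion carries the system across? The saddle point has a single imaginary frequency of 968i cm-1. Of the stretching of the two forming bonds in the imaginary mode, C2-C3 makes up 68%. Along the path the bonds change in one stage.

How far have the bonds come? By bond order is meant the Wiberg bond order in the IAO basis, by charge the IAO charge, at B3LYP-D3(BJ)/def2-SVP. The two new bonds stand at a bond order of 0.46 for C2-C3 at the transition state and a bond order of 0.28 for C6-N4. The two old double bonds stand at a bond order of 1.12 for C6-C2 and a bond order of 1.26 for C3-N4. C2-C3 has made 49% of its change in bond order, and C6-N4 has made 29% of its change in bond order. The two forming bonds have made 39% of their change in bond order on average, and the step has a synchronicity of 0.74 at the transition state. The blind forecast that the transition state would be central does not hold: the saddle point is early.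

Where has the charge gone at this point? Partner A has given up 0.19 e of charge at the transition state, and partner B has taken up 0.19 e of charge at the transition state.

That leaves the energies. Energies are given in electronic energy at ωB97M-V/def2-TZVP//B3LYP-D3(BJ)/def2-SVP in the gas phase, unless something else is named, and a barrier is counted from the complex of the two partners. The electronic distortion energy of partner A at B3LYP-D3(BJ)/def2-SVP in the gas phase, 16.4 kcal/mol, is smaller than that of partner B, 18.3 kcal/mol. The saddle point also carries an electronic interaction energy of 12.3 kcal/mol between the two distorted partners at the transition state at B3LYP-D3(BJ)/def2-SVP in the gas phase. For the step as a whole the calculation gives a reaction energy of -2.0 kcal/mol in electronic energy between the minima at the two ends of the path at ωB97M-V/def2-TZVP//B3LYP-D3(BJ)/def2-SVP in the gas phase. Next comes a barrier in electronic energy above the separated molecules at B3LYP-D3(BJ)/def2-SVP in the gas phase that comes to 47.1 kcal/mol. The height that the question asks for is a barrier in electronic energy above the complex of the two partners at ωB97M-V/def2-TZVP//B3LYP-D3(BJ)/def2-SVP in the gas phase that comes to 57.0 kcal/mol. The blind forecast of 37.0 kcal/mol for the barrier in electronic energy above the complex of the two partners at ωB97M-V/def2-TZVP//B3LYP-D3(BJ)/def2-SVP in the gas phase came out 20.0 kcal/mol too low.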